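Picture yourself handed only the drawn structures and nothing else. The forecaster thought first of a carbonyl double bond adding across a carbon-nitrogen double bond held in the same molecule.

Let me set the scene with you. The starting molecule is `O[C:9](O[N:6]=[CH2:7])=[O:1]`, and it goes to `O[C@@:9]12O[N:6]1[CH2:7][O:1]2`. What has to happen? C9-N6 forms and C7-O1 forms. C9-O1 drops to a single bond, and C7-N6 drops to a single bond. The four reacting atoms C9, N6, C7 and O1 make up a ring of four atoms. In the product C9 and N6 also share a ring of three atoms with the oxygen that linked them all along, so the product is bicyclic.

How high did the forecaster expect the climb to be? The forecaster reasoned that two small rings would be costly to build. It reasoned that the ring of three atoms should be the costlier one because two electronegative atoms sit side by side in it. The forecaster held that the carbonyl carbon would give up its conjugation with the attached oxygens. From all this the forecaster concluded that the product should lie well above the reactant, and that the barrier should be very high.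

Which of the two new bonds did it expect to be further on? The forecaster pictured the lone pair on nitrogen as the attacking partner and the carbonyl carbon as its target. It reasoned that C9-N6 should therefore be the shorter contact at the saddle point, while C7-O1 should still be stretched.

And where along the path would the saddle point sit? The forecaster argued that a transition state under such a product should already carry the cost of the rings, so it expected a late one.

Now you turn to the calculation, geometry first. The saddle point has lengths of 1.91 Å for C9-N6 and 1.50 Å for C7-O1 at the transition state. For scale, the finished rings show a C9-N6 distance of 1.46 Å at the product end of the path and a C7-O1 distance of 1.44 Å. A word on definitions comes next: bond orders are Wiberg bond orders in the IAO basis and charges are IAO charges, at B3LYP-D3(BJ)/def2-SVP. By that measure, the bond order of C7-O1 at the transition state, 0.80, is larger than that of C9-N6, 0.30. How far has each bond come? C9-N6 has covered 34% of the way to its product bond order at the transition state, and C7-O1 has covered 86% of the way to its product bond order. As for the sequence, along the path C7-O1 changes before C9-N6, and the path runs in one stage.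

Follow the charges as well. The calculation puts a charge of -0.06 e on N6 at the reactant end of the path and then a charge of -0.34 e on N6 at the transition state.

Now the energies, and their convention: what follows is electronic energy at M06-2X/def2-TZVP on geometries from B3LYP-D3(BJ)/def2-SVP in the gas phase wherever nothing else is named, with each barrier counted from the minimum at the reactant end of the path. The calculation gives a barrier of 57.7 kcal/mol in electronic energy above the minimum at the reactant end of the path at M06-2X/def2-TZVP//B3LYP-D3(BJ)/def2-SVP in the gas phase. The product side comes with a reaction energy of 39.4 kcal/mol in electronic energy between the minima at the two ends of the path at M06-2X/def2-TZVP//B3LYP-D3(BJ)/def2-SVP in the gas phase.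

Let us go through the items one at a time. On the height of the climb, the blind forecast of 52.0 kcal/mol for the barrier in electronic energy above the minimum at the reactant end of the path at M06-2X/def2-TZVP//B3LYP-D3(BJ)/def2-SVP in the gas phase came out 5.7 kcal/mol too low. On the carbon-nitrogen contact, the blind forecast of 1.75 Å for C9-N6 at the transition state came out 0.16 Å too short. On the carbon-oxygen contact, the forecast of 2.05 Å for C7-O1 came out 0.55 Å too long. On the place of the saddle point, the blind forecast that the transition state would be late holds: this is a late transition state.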